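Look at what is drawn before you think about energies. One reaction is `COC/[CH:1]=[CH:4]/[CH:7]=[CH:3]/C.FC[CH:8]=[O:6]>>COC[C@@H:1]1[CH:4]=[CH:7][C@H:3](C)[O:6][C@H:8]1CF`, and the other is `CO/[CH:1]=[CH:4]/[CH:7]=[CH:3]/C.FC[CH:8]=[O:6]>>CO[C@@H:1]1[CH:4]=[CH:7][C@H:3](C)[O:6][C@H:8]1CF`. In each, a diene meets the same aldehyde, `[O:6]=[CH:8]CF`, which carries a fluoromethyl group on C8. In each, C3 carries a methyl group. Two bonds form, C1-C8 and C3-O6, and a ring of six atoms closes in the product. What differs? The one difference is the group on C1. In the methoxymethyl member a saturated carbon stands between C1 and the oxygen; in the methoxy member the oxygen sits directly on C1. And C1 is itself a reacting atom, one end of the new bond C1-C8.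

What would you expect from the structures alone? The forecaster reasoned that the methoxy oxygen would push electron density into the diene and toward C1, but was probably mistaken about C1, since such a donor enriches C4 and the far end, C3, rather than its own carbon. It reasoned that the saturated carbon in the other group would insulate the oxygen and leave the diene less nucleophilic. The forecaster expected the methoxy member to have the lower barrier, with a clear gap set mainly by that lost push.

Unless something else is named, an energy here is an electronic energy at ωB97M-V/def2-TZVP on geometries from B3LYP-D3(BJ)/def2-SVP in the gas phase and a barrier is counted from the separated molecules. The blind forecast that the methoxy member would have the lower barrier does not hold: the barrier in electronic energy above the separated molecules at ωB97M-V/def2-TZVP//B3LYP-D3(BJ)/def2-SVP in the gas phase for the methoxymethyl member, 22.8 kcal/mol, is lower than that for the methoxy member, 25.8 kcal/mol. On the size of the gap, the blind forecast of 5.0 kcal/mol for the gap by which the methoxy member would lie below the other, both barriers taken in electronic energy above the separated molecules at ωB97M-V/def2-TZVP//B3LYP-D3(BJ)/def2-SVP in the gas phase, came out 8.0 kcal/mol too large. Set the two members side by side and the barrier in electronic energy above the separated molecules at ωB97M-V/def2-TZVP//B3LYP-D3(BJ)/def2-SVP in the gas phase of the methoxymethyl member lies 3.0 kcal/mol below that of the methoxy member.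

Now look at each transition state. In each member the reacting atoms form a ring of six atoms, and the shape is exo. How long are the two forming bonds? The methoxy member shows C1-C8 at 2.08 Å and C3-O6 at 1.98 Å at the transition state of the methoxy member, and the methoxymethyl member shows C1-C8 at 2.09 Å and C3-O6 at 2.02 Å at the transition state of the methoxymethyl member.

How far has each bond come? The bond orders are of Wiberg's kind, in the IAO basis, at B3LYP-D3(BJ)/def2-SVP, and the two members are about the same in the C1-C8 distance, the share of its change in bond order that C1-C8 has made and the share of its change in bond order that C3-O6 has made, all at the transition state. Now go to the other end of the diene, where the methyl group sits on C3: C3-O6 at the transition state of the methoxy member, 1.98 Å, is shorter than that bond at the transition state of the methoxymethyl member, 2.02 Å. Where on the path does the saddle point sit? The transition state is central in both members.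

And where does each step end? You arrive at `CO[C@@H]1C=C[C@H](C)O[C@H]1CF` from the methoxy diene and at `COC[C@@H]1C=C[C@H](C)O[C@H]1CF` from the methoxymethyl diene. For these two products, the reaction energy in electronic energy between the separate, relaxed molecules of the two sides at ωB97M-V/def2-TZVP//B3LYP-D3(BJ)/def2-SVP in the gas phase for the methoxy member, -25.6 kcal/mol, is higher than that for the methoxymethyl member, -30.1 kcal/mol.

Finally, set the gap you have already seen beside this comparison: the barrier in electronic energy above the separated molecules at B3LYP-D3(BJ)/def2-SVP in the gas phase for the methoxy member, 20.2 kcal/mol, is higher than that for the methoxymethyl member, 16.2 kcal/mol.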